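Reading `N[C:2](N[CH2:9][OH:8])=[O:1]>>N[CH:2](N[CH:9]=[O:8])[OH:1]` as drawn: C2 is a urea carbon, doubly bonded to O1 and carrying an amino group and the nitrogen that links it to C9, while C9 is a methylene carbon with H9, a second hydrogen, that linking nitrogen and the hydroxyl oxygen O8, which bears H8. In this step a carbon-hydrogen bond forms, a hydrogen-oxygen bond forms, a carbon-hydrogen bond breaks, a hydrogen-oxygen bond breaks, a carbon-oxygen single bond becomes a double bond and a carbon-oxygen double bond becomes a single bond; the steps of its class, steps that start from one molecule, taken from two public data sets and computed anew, all share this pattern of bonds between the same elements. For the class it counts which bonds change and which of them share an atom, nothing else in the molecule; no member has more than 10 non-hydrogen atoms. Note for later: the reactant `N[C:2](=[O:1])N[CH2:9][OH:8]` is a hydroxymethyl urea, one neutral open-chain molecule, and the two reacting carbons sit on either side of one nitrogen. Carbon end: C9 gives up H9 to C2, so C9-H9 breaks and C2-H9 forms. Oxygen end: O8 gives up H8 to O1, so O8-H8 breaks and O1-H8 forms. C9-O8 rises to a double bond, and C2-O1 drops to a single bond. At the saddle point the reacting atoms form a ring of six atoms, in the order C2, O1, H8, O8, C9, H9. New in the product `N[CH:2]([OH:1])N[CH:9]=[O:8]`: a formyl group on the linking nitrogen, with C9 bearing O8 as its carbonyl oxygen, and a C2 that now bears H9 and the hydroxyl group O1-H8. Geometries from B3LYP-D3(BJ)/def2-SVP; on them electronic energies in the gas phase, barriers from the minimum at the reactant end of the path. This step's barrier reads 70.6 kcal/mol at B3LYP/def2-SVP and 70.2 kcal/mol at B3LYP-D3(BJ)/def2-SVP, a move by -0.4 kcal/mol. Among the 80 steps of its class computed alike the median move is -0.5 kcal/mol; between -1.2 kcal/mol and +0.1 kcal/mol lie eight of ten: this step lies inside that span. In the median the class hardly moves, by -0.5 kcal/mol: what matters is the allowance; for a next step computed alike expect the barrier at B3LYP-D3(BJ)/def2-SVP within 0.7 kcal/mol of its barrier at B3LYP/def2-SVP plus the class's median: the sum lay that near in eight of ten or more of the steps counted. Left as it stands, this step's 70.6 kcal/mol at B3LYP/def2-SVP lies 0.4 kcal/mol from its barrier at B3LYP-D3(BJ)/def2-SVP; with the median added the sum reads 70.1 kcal/mol and misses by 0.1 kcal/mol: within the allowance. This step belongs to the 80 steps counted.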